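Bonds to account for in `CCOC[C@@:2]1([Cl:6])[N:5]=[N:8]1>>CCOC[C:2][Cl:6].[N:5]#[N:8]`: C2-N5 and C2-N8, and both break. As drawn, from left to right, this step is a loss of dinitrogen from a diazirine to a carbene. On the left stands one molecule, `CCOC[C:2]1([Cl:6])[N:5]=[N:8]1`: a three-membered ring of C2, N5 and N8, with N5 and N8 joined by a double bond as drawn. C2 is the ring carbon. It carries Cl6 and an ethoxymethyl group, whose methylene end is bonded to C2 and whose oxygen links that methylene to an ethyl group. On the right stand two separate molecules. One is `CCOC[C:2][Cl:6]`, the carbene, where C2 has two neighbours, Cl6 and the methylene carbon, and no bond to nitrogen. The other is `[N:5]#[N:8]`, dinitrogen, built from N5 and N8. N5-N8 rises to a triple bond as drawn. The right side holds no bond between atoms that were unbonded on the left.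

The energies are electronic, in the gas phase; by reaction energy is meant the difference between the separate, relaxed molecules of the two sides; only the level of the energy changes: the geometries are those of B3LYP-D3(BJ)/def2-SVP. From B3LYP-D3(BJ)/def2-SVP to B3LYP-D3(BJ)/def2-TZVP this step's reaction energy goes from 13.3 kcal/mol to 5.6 kcal/mol, a shift of -7.7 kcal/mol. In this class, with 107 steps counted, shifts run from -8.5 kcal/mol to -7.2 kcal/mol in eight cases of ten, with a median of -7.9 kcal/mol; among those counted, this step lies inside that span. For a further step of this class, the reaction energy at B3LYP-D3(BJ)/def2-TZVP is estimated as the one at B3LYP-D3(BJ)/def2-SVP less 7.9 kcal/mol, allowing 0.7 kcal/mol, that span's farthest reach from its median; the margin is on the shift between the two levels alone, not on how accurate either level is. Worked on this step, 13.3 kcal/mol less 7.9 kcal/mol makes 5.4 kcal/mol, where B3LYP-D3(BJ)/def2-TZVP gives 5.6 kcal/mol; 0.2 kcal/mol apart, inside the margin.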